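The bonds to be made in `c1cc([C:4]#[N+:1][S-:6])ccc1C1CC1.Br[C:8]#[CH:3]>>Br[c:8]1[c:4](-c2ccc(C3CC3)cc2)[n:1][s:6][cH:3]1` are C4-C8 and S6-C3, and the two bonds drawn as triple bonds on the left, C4-N1 and C8-C3, stand as ring bonds on the right. As drawn, from left to right, this step is a 1,3-dipolar cycloaddition of a nitrile sulfide to an alkyne. The nitrile sulfide `[S-:6][N+:1]#[C:4]c1ccc(C2CC2)cc1` is a chain of three atoms, C4, N1 and S6. C4 is the carbon end: it is triple-bonded to N1 and carries a benzene ring. N1 bears a formal positive charge, and S6, the sulfur end, bears a formal negative charge and is bonded to N1 alone. The benzene ring carries a cyclopropyl group para to C4. The three-membered ring of that group stays as drawn on both sides of the reaction, and so does the benzene ring. The partner `[CH:3]#[C:8]Br` is bromoacetylene, a two-carbon alkyne in which C8 bears the bromine atom and C3 the hydrogen atom. The drawing pairs the ends of the two molecules in one way: the carbon end C4 with C8, and the sulfur end S6 with C3. The product `Br[c:8]1[cH:3][s:6][n:1][c:4]1-c1ccc(C2CC2)cc1` has one new ring, five-membered, closed by the two new bonds. Its ring carries no formal charge; C4 bears the cyclopropylphenyl group, C8 the bromine atom and C3 the hydrogen atom, and S6 is now bonded to N1 and C3. Gas phase, electronic energies, barriers from the separated molecules; the geometries come from B3LYP-D3(BJ)/def2-SVP. -8.5 kcal/mol: by so much this step's barrier moves from B3LYP/def2-SVP, 16.2 kcal/mol, to B3LYP-D3(BJ)/def2-SVP, 7.7 kcal/mol. The 298 steps of its class computed alike show -8.1 kcal/mol in the median for that change, eight of ten between -10.0 kcal/mol and -6.1 kcal/mol: this step lies inside that span. In eight of ten or more of these steps the class's median, added to the barrier at B3LYP/def2-SVP, gave the barrier at B3LYP-D3(BJ)/def2-SVP to within 2.0 kcal/mol: on a next step of the class computed alike allow for that much. Held against this step: the sum, 8.1 kcal/mol, lies 0.4 kcal/mol from the barrier at B3LYP-D3(BJ)/def2-SVP, 7.7 kcal/mol: inside the allowance.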